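The bonds to be made and broken are read by their labels off this reaction: `O=[c:2]1[o:5][c:8](-c2ccc(-c3cccc(F)c3)cc2)[n:7][s:1]1>>O=[C:2]=[O:5].Fc1cccc(-c2ccc([C:8]#[N+:7][S-:1])cc2)c1`. As drawn, from left to right, this step is a loss of carbon dioxide from a 1,3,4-oxathiazol-2-one to a nitrile sulfide.

S1-C2 and C8-O5 are the two bonds that break, and the right side of the arrow shows no new bond between atoms that were apart. C2-O5 and C8-N7 stay as connections and change their order. The reactant is a single molecule built on a five-membered ring, and walking round that ring gives S1, C2, O5, C8, N7 and back to S1. C2 is the carbonyl carbon of the ring: it bears an oxygen outside the ring by a double bond, and its two ring neighbours are S1 and O5. So C2 is bonded to three heteroatoms and carries no carbon substituent. O5 is the ring oxygen between C2 and C8. C8 is the ring carbon with a carbon group: a benzene ring is attached there, and that ring carries, para to C8, a second benzene ring, which has a fluorine meta to the link between the two rings. C8 is double-bonded to N7 as drawn, and N7 is bonded to S1, closing the ring. S1 carries nothing beyond its two ring neighbours, C2 and N7.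

With S1-C2 and C8-O5 broken, the ring is open and two molecules stand on the right. C2 and O5 leave as carbon dioxide, in which C2-O5 rises to a double bond and C2 bears two double-bonded oxygens. The other molecule keeps the two linked benzene rings on C8, and C8-N7 is drawn as a triple bond, with a formal plus charge on N7 and a formal minus charge on S1, the end of the chain.

Gas phase, electronic energies, barriers from the reactant at its lowest located minimum; the geometries come from B3LYP-D3(BJ)/def2-SVP. The barrier of this step: 33.9 kcal/mol at B3LYP/def2-SVP; 33.8 kcal/mol at B3LYP-D3(BJ)/def2-SVP; the move, -0.1 kcal/mol. That move has a median of -0.2 kcal/mol in its class (170 steps computed alike) and runs from -0.4 kcal/mol to -0.1 kcal/mol in eight of ten: this step lies at the upper edge of that span. A small median move, -0.2 kcal/mol: what counts on a next step of this class computed alike is the allowance, 0.2 kcal/mol around the barrier at B3LYP/def2-SVP with the median added: it held in eight of ten or more of these steps. For this step too the sum came within the allowance: 33.7 kcal/mol, 0.1 kcal/mol from its barrier at B3LYP-D3(BJ)/def2-SVP; without the median added the miss is 0.1 kcal/mol; this step is one of the 170 steps counted. With the geometries unchanged, a better level, ωB97M-V/def2-TZVP, gives this step a barrier of 41.5 kcal/mol.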